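The dimethoxyboryl member: `C[c:4]1[cH:1][cH:3]c(=O)o[cH:9]1.COB(OC)[C:8]#[CH:5]>>COB(OC)[C:8]1=[CH:5][C@H:3]2C(=O)O[C@@H:9]1[C:4](C)=[CH:1]2`. The tert-butyl member: `C[c:4]1[cH:1][cH:3]c(=O)o[cH:9]1.CC(C)(C)[C:8]#[CH:5]>>CC(C)(C)[C:8]1=[CH:5][C@@H:3]2C(=O)O[C@H:9]1[C:4](C)=[CH:1]2`.

Taken from left to right as drawn, the one reaction is a Diels-Alder reaction of a 2-pyrone with an alkyne and so is the other.

One change separates the two structures: the group on C8. In the dimethoxyboryl member, C8 carries a boron atom with two methoxy groups; in the tert-butyl member, it carries a quaternary carbon with three methyl groups. Now the two sides, same for both members. Left-hand side: two separate molecules. One is the pyrone, with C3 next to the carbonyl carbon, C9 next to the ring oxygen, and a methyl group on C4. The other is a terminal alkyne, with the hydrogen on C5 and the changed group on C8. Right-hand side: a single bridged molecule. Its new ring is a six-membered ring of carbon atoms. Two bonds are there that the left-hand side lacks: C3-C5 and C9-C8. Note for later: no connection between atoms is gone, only bond orders change. C5-C8 drops to a double bond. With the pyrone drawn in alternating single and double bonds, C3-C1 drops to a single bond, C4-C9 drops to a single bond, and C1-C4 rises to a double bond. The carbonyl carbon and ring oxygen now bridge C3 and C9. Where the changed group sits: directly on C8 on both sides, so on an atom whose bonds change. On the left C8 is an alkyne carbon; on the right it is a ring carbon bonded to C9 and doubly bonded to C5.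

The reaction energies compared are electronic ones, from the single level B3LYP-D3(BJ)/def2-SVP; two reaction energies within 1.0 kcal/mol of each other are too close to call; otherwise the more negative one is named as the lower; reactants and products keep their gas-phase structures, and the solvent model is applied to these in a single-point calculation; both reaction energies are defined alike: the difference between the separate, relaxed molecules of the two sides, with the left-hand side subtracted.

For the reaction energy in the gas phase the calculation returns -35.4 kcal/mol for the dimethoxyboryl member and -39.0 kcal/mol for the tert-butyl member; the difference comes to 3.6 kcal/mol, and the lower value belongs to the tert-butyl member.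

In a conductor-like polarizable continuum model of toluene the dimethoxyboryl member shows a reaction energy of -33.9 kcal/mol, the tert-butyl member one of -38.0 kcal/mol; the tert-butyl member's reaction energy is the lower of the two, by 4.1 kcal/mol.

The difference, the tert-butyl member's reaction energy less the dimethoxyboryl member's, is what a formal exchange would cost or give: the tert-butyl member's reaction forwards together with the dimethoxyboryl member's backwards.

Between the gas phase and the conductor-like model of toluene the shifts in reaction energy are +1.5 kcal/mol for the dimethoxyboryl member, +1.0 kcal/mol for the tert-butyl member; that takes the difference from -3.6 kcal/mol to -4.1 kcal/mol: a change of 0.5 kcal/mol.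

For this class the count runs over 533 pairs, which draw on 315 reactions: signs aside, the median is 1.1 kcal/mol for a reaction energy's shift and 0.3 kcal/mol for a difference's change, and 0.5 kcal/mol bounds the change in eight pairs out of ten; 414 pairs can be ranked in the gas phase, and in the conductor-like model of toluene the ranking is unchanged in 395, reversed in none and lost, as too close, in 19; this pair was itself counted.

Given a further pair from this class, take the difference in the conductor-like model of toluene to be its value in the gas phase: within 0.5 kcal/mol of that value eight times out of ten; the ranking is kept in 395 of 414 ranked pairs; for a single reaction energy the median shift is 1.1 kcal/mol, two times the difference's 0.3 kcal/mol or more; the counts compare one setting with the other and give no verdict on the continuum model.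

The rule, applied to this pair, misses by 0.5 kcal/mol, within the 0.5 kcal/mol allowed; the tert-butyl member stays the lower member, in the gas phase and in the conductor-like model of toluene.

How often such an estimate holds was counted on some computed cases of the class; for further cases it may hold less often.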